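`C1COC(/[CH:2]=[S+:3]/[O-:1])O1.FC(F)(F)[C:5]#[CH:9]>>FC(F)(F)[C:5]1=[CH:9][C@H:2](C2OCCO2)[S:3][O:1]1`

`N#CC/[CH:2]=[S+:3]/[O-:1].FC(F)(F)[C:5]#[CH:9]>>N#CC[C@H:2]1[S:3][O:1][C:5](C(F)(F)F)=[CH:9]1`

One class holds both reactions shown: taken from left to right as drawn, either one is a 1,3-dipolar cycloaddition of a sulfine (a thiocarbonyl oxide) to an alkyne.

Same in both reactions: the left-hand side pairs a sulfine with a terminal alkyne, and the alkyne is the identical molecule each time, C5 carrying the trifluoromethyl group and C9 its one hydrogen. In each sulfine, S3 is double-bonded to C2 and singly bonded to O1, with a positive charge drawn on S3 and a negative one on O1. The right-hand side of each is one neutral molecule, a five-membered ring running C2, S3, O1, C5, C9. Two bonds are new there, for both members alike: C2-C9 forms and O1-C5 forms. C2-S3 drops to a single bond, and C9-C5, a triple bond on the left, is a double bond in the ring. The drawn charges on S3 and O1 are gone. The one thing changed is the group on C2. In the 1,3-dioxolan-2-yl member it is a saturated five-membered ring with two oxygens, joined through the carbon between them; in the cyanomethyl member it is a methylene carrying a cyano group. On both sides of each reaction that group is bonded directly to C2, an atom whose bonds change.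

The same structures, those optimised in the gas phase, are used in both media; lower means further towards the negative; at 1.0 kcal/mol or less apart, two reaction energies are too close to call; the reaction energies compared are electronic ones, from the single level B3LYP-D3(BJ)/def2-SVP; one definition serves both members: right-hand side less left-hand side, taken between the separate, relaxed molecules of the two sides.

In the gas phase the reaction energy of the 1,3-dioxolan-2-yl member is -73.3 kcal/mol and that of the cyanomethyl member -71.7 kcal/mol, so that the 1,3-dioxolan-2-yl member lies 1.6 kcal/mol lower.

Taken in a conductor-like polarizable continuum model of acetonitrile, the reaction energy is -69.2 kcal/mol in the 1,3-dioxolan-2-yl member's case and -67.2 kcal/mol in the cyanomethyl member's; the two differ by 2.0 kcal/mol, with the 1,3-dioxolan-2-yl member the lower.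

The difference, the cyanomethyl member's reaction energy less the 1,3-dioxolan-2-yl member's, is itself a reaction energy: that of a formal exchange, the cyanomethyl member's reaction run forwards and the 1,3-dioxolan-2-yl member's run backwards.

Between the gas phase and the conductor-like model of acetonitrile the shifts in reaction energy are +4.1 kcal/mol for the 1,3-dioxolan-2-yl member, +4.5 kcal/mol for the cyanomethyl member; with its sign, the difference is +1.6 kcal/mol before and +2.0 kcal/mol after the change, 0.4 kcal/mol apart.

In this class, where 566 pairs of 461 reactions are counted, the median sizes are 4.7 kcal/mol for the shift of a reaction energy and 0.5 kcal/mol for the change of a difference; in eight pairs out of ten the change stays at 1.0 kcal/mol or less; a lower member is named in the gas phase in 435 pairs; in the conductor-like model of acetonitrile that member stays lower in 411, gives way in 1, and the call is too close in 23; that count includes this pair.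

On a further pair from this class, take the difference in the conductor-like model of acetonitrile to be its value in the gas phase: within 1.0 kcal/mol of that value eight times out of ten; of the 435 ranked pairs the ranking survives in 411; single reaction energies are shifted at least twice as much, 4.7 kcal/mol against 0.5 kcal/mol in the median; the counts compare one setting with the other and give no verdict on the continuum model.

In this pair the difference changes by 0.4 kcal/mol, within the rule's 1.0 kcal/mol; the 1,3-dioxolan-2-yl member stays the lower member, in the gas phase and in the conductor-like model of acetonitrile.

How often such an estimate holds was counted on some computed cases of the class; for further cases it may hold less often.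

Oxidised sulfur needs a larger basis than def2-SVP. With the geometries unchanged, a better level, ωB97M-V/def2-TZVP, gives gas-phase reaction energies of -60.7 kcal/mol for the 1,3-dioxolan-2-yl member and -59.4 kcal/mol for the cyanomethyl member.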